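`C/[CH:2]=[N+:6](/C)[O-:7].C/[CH:1]=[CH:9]/C>>C[C@H:2]1[N:6](C)[O:7][C@@H:9](C)[C@@H:1]1C`

`C/[CH:2]=[N+:6](/C)[O-:7].CO/[CH:9]=[CH:1]/C>>CO[C@@H:9]1[O:7][N:6](C)[C@H:2](C)[C@H:1]1C`

As drawn, from left to right, either reaction is a 1,3-dipolar cycloaddition of a nitrone to an alkene.

One group separates the two drawings: C9 carries a methyl in the methyl member and a methoxy in the methoxy member. The methoxy group is tied to C9 through its oxygen. The nitrone is the same molecule in both reactions: C2 is double-bonded to the positively charged N6, each of these two atoms carries a methyl, and N6 also holds the negatively charged oxygen O7. The alkene has its double bond between C1 and C9, and C1 carries a methyl in both members.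

Two bonds form in each reaction: C2-C1 closes one side of the new ring and O7-C9 closes the other. C2-N6 drops to a single bond, and so does C1-C9. Nothing leaves, and every atom of the two partners ends up in the product. The changed group sits directly on a reacting atom, as C9 is the carbon that gains the bond to O7. Each product is a saturated ring of five atoms, O7, N6, C2, C1 and C9, with the formal charges gone and the varied group still on C9.

Two barriers that lie 1.0 kcal/mol or less apart count as too close to call; the energies at both levels rest on the geometries optimised at B3LYP-D3(BJ)/def2-SVP; all barriers here are electronic energies in the gas phase; for either member a barrier is the height above the separated molecules.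

For the methyl member the barrier at B3LYP-D3(BJ)/def2-SVP is 11.5 kcal/mol, for the methoxy member it is 9.2 kcal/mol; between the two lies a gap of 2.3 kcal/mol, the methoxy member being the lower.

The methyl member's barrier stands at 17.0 kcal/mol and the methoxy member's at 14.7 kcal/mol at B3LYP-D3(BJ)/def2-TZVP: the methoxy member has the lower barrier, by 2.3 kcal/mol.

The methyl member's barrier moves by +5.5 kcal/mol from B3LYP-D3(BJ)/def2-SVP to B3LYP-D3(BJ)/def2-TZVP, the methoxy member's by +5.5 kcal/mol: taken as the methoxy member's barrier less the methyl member's, the gap is -2.3 kcal/mol before the change and after, the same to the tenth.

For the 348 pairs counted in this class, which 443 reactions make up, a single barrier moves by a median of 5.6 kcal/mol, the gap of a pair by a median of 0.5 kcal/mol, signs left aside; eight of ten gaps stay within 1.0 kcal/mol; of the 252 pairs with a called gap at B3LYP-D3(BJ)/def2-SVP the order is the same at B3LYP-D3(BJ)/def2-TZVP for 223, the other way round for 2 and too close to call for 27; the class's count takes in this pair too.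

When a further pair of the class is taken up, take the gap at B3LYP-D3(BJ)/def2-SVP as the estimate of the gap at B3LYP-D3(BJ)/def2-TZVP, usually to within 1.0 kcal/mol; against a gap's 0.5 kcal/mol, a barrier's own median move is 5.6 kcal/mol: twice as much or more; the 1.0 kcal/mol comes from the spread of the gaps' moves and says nothing of the error of either level.

Here the gap moves by 0.0 kcal/mol, which is within the allowance of 1.0 kcal/mol; the methoxy member has the lower barrier at B3LYP-D3(BJ)/def2-SVP and at B3LYP-D3(BJ)/def2-TZVP alike: the order holds.

How often such an estimate holds was counted on some computed cases of the class; for further cases it may hold less often.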